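`c1coc([CH2:11]/[CH:6]=[CH:2]\[CH:9]=[CH:1]/[CH:3]=[CH2:10])c1>>c1coc(/[CH:11]=[CH:6]/[CH:2]=[CH:9]\[CH:1]=[CH:3]/[CH3:10])c1`

`C1CC([CH2:11]/[CH:6]=[CH:2]\[CH:9]=[CH:1]/[CH:3]=[CH2:10])C1>>C1CC(/[CH:11]=[CH:6]/[CH:2]=[CH:9]\[CH:1]=[CH:3]/[CH3:10])C1`

As drawn, from left to right, either reaction is a [1,7]-sigmatropic hydrogen shift.

The single change between the two structures is the group on C11: a 2-furyl group in the 2-furyl member, a cyclobutyl group in the cyclobutyl member. The 2-furyl group is a five-membered ring of four carbons and one oxygen, attached through the ring carbon next to that oxygen. The cyclobutyl group is a four-membered ring of carbons, attached through one of them. The rest of each molecule is the same open chain of seven carbons, running C11, C6, C2, C9, C1, C3, C10. In each reactant, C6-C2, C9-C1 and C3-C10 are double bonds, C10 is a methylene end, and C11 is a saturated carbon bearing H11, the group and the chain. In both reactions H11 passes from one end of the chain to the other: the H11-C11 bond breaks and the H11-C10 bond forms. C11-C6, C2-C9 and C1-C3 each rise to a double bond; C6-C2, C9-C1 and C3-C10 each drop to a single bond. The changed group stands directly on C11, an atom that loses a bond to hydrogen. Each product is a conjugated triene with a methyl end at C10 and the group on the alkene carbon C11.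

One set of geometries, from B3LYP-D3(BJ)/def2-SVP, serves both kinds of energy, and the harmonic frequencies come from there too; the level and the medium stay the same throughout: B3LYP-D3(BJ)/def2-SVP, in the gas phase; either member's barrier starts from the reactant at its lowest located minimum; a gap is called only where it is larger than 1.0 kcal/mol; 298.15 K and 1 atm, ideal gas, are the conditions of the free energies. The 2-furyl member's barrier stands at 17.7 kcal/mol and the cyclobutyl member's at 20.7 kcal/mol in electronic energy; between the two lies a gap of 3.0 kcal/mol, the 2-furyl member being the lower. The barriers in free energy are 17.7 kcal/mol for the 2-furyl member and 19.9 kcal/mol for the cyclobutyl member: the two lie 2.2 kcal/mol apart, and the 2-furyl member has the lower barrier. From electronic energy to free energy the 2-furyl member's barrier moves by 0.0 kcal/mol and the cyclobutyl member's by -0.8 kcal/mol; taken as the cyclobutyl member's barrier less the 2-furyl member's, the gap is +3.0 kcal/mol in electronic energy and +2.2 kcal/mol in free energy, a move of 0.8 kcal/mol. For the 164 pairs counted in this class, which 66 reactions make up, a single barrier moves by a median of 0.7 kcal/mol, the gap of a pair by a median of 0.3 kcal/mol, signs left aside; eight of ten gaps stay within 0.7 kcal/mol; of the 102 pairs whose gap is called in electronic energy, the order in free energy is the same in 79, the reverse in none and too close to call in 23; this pair is among those counted. Where a further pair of the class comes in, the gap in electronic energy carries over to free energy as it is, within 0.7 kcal/mol in eight cases of ten; the barriers themselves move at least twice as far: 0.7 kcal/mol in the median against 0.3 kcal/mol; the 0.7 kcal/mol comes from the spread of the gaps' moves and says nothing of the error of the harmonic treatment. With 0.8 kcal/mol, the move of this pair's gap lies beyond the allowance of 0.7 kcal/mol; the pair's order holds: the 2-furyl member has the lower barrier in electronic energy and in free energy.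

How often such an estimate holds was counted on some computed cases of the class; for further cases it may hold less often.

Outside that comparison, for steps of this kind the more reliable ωB97M-V/def2-TZVP puts the electronic barrier about 6 kcal/mol higher than B3LYP-D3(BJ)/def2-SVP does.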